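Seeing `COC(=O)C[NH2+:1][BH3-:3].C[C@@H](Br)[CH:5]=[O:6]>>COC(=O)C[NH:1][BH2:3].C[C@@H](Br)[CH2:5][OH:6]` on our board, the forecaster thought that the push would come from H3, the hydrogen on boron. The step drawn here, read from left to right, is a transfer of two hydrogens from an amine borane to a carbonyl group. Partner A is `[BH3-:3][NH2+:1]CC(=O)OC`, which bears N1, H1, B3 and H3, and partner B is `C[C@@H](Br)[CH:5]=[O:6]`, which bears C5 and O6. Let us read the drawing slowly. In partner A, B3 is bonded to N1, with H3 on B3 and H1 on N1, and the ester group stands on the carbon next to N1. In partner B, C5 and O6 make up the carbonyl group, and a bromine stands on the carbon next to C5. H1-O6 and H3-C5 form; H1-N1 and B3-H3 break.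

The forecaster reasoned that B3-H3 would have to break toward C5, and that H1 would then stabilise the charge developing on O6. The bromine should withdraw electron density and make C5 more electrophilic, so C5 should accept the hydrogen more readily than a plain alkyl aldehyde would. The ester group should make H1-N1 more acidic, although it should also drain some hydridic character from B3-H3. The forecaster judged that these effects should lower the barrier against a simple amine borane and an unactivated aldehyde. The cost from the complex should lie in the bond reorganisation and in some loss of floppiness. From that the forecaster inferred one figure for the barrier. For the geometry the forecaster expected a stretched B3-H3 bond and a still long H3-C5 distance, with a definite length for each. The forecaster reasoned that H3 would stand about midway between B3 and C5, and that the transfer of H1 would trail only slightly. The transition state should then be central.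

Now we leave the drawing and turn to the calculation. Along the path the bonds change in one stage. How high does the step stand? What follows is free energy (low modes after Grimme, 1 M) at ωB97M-V/def2-TZVP on geometries from B3LYP-D3(BJ)/def2-SVP in the gas phase, with each barrier counted from the complex of the two partners, wherever nothing else is named. Across the whole step we have a reaction energy that comes to -22.0 kcal/mol in free energy (low modes after Grimme, 1 M) between the minima at the two ends of the path at ωB97M-V/def2-TZVP//B3LYP-D3(BJ)/def2-SVP in the gas phase. Keeping the structures of the saddle point and of the minima on both sides as B3LYP-D3(BJ)/def2-SVP gave them, the barrier in free energy (low modes after Grimme, 1 M) above the complex of the two partners in the gas phase is 7.9 kcal/mol at B3LYP-D3(BJ)/def2-SVP, 9.1 kcal/mol at B3LYP-D3(BJ)/def2-TZVP, 10.0 kcal/mol at M06-2X/def2-TZVP, 6.0 kcal/mol at PBE0-D3(BJ)/def2-TZVP and 12.1 kcal/mol at ωB97M-V/def2-TZVP. The blind forecast of 18.0 kcal/mol for the barrier in free energy (low modes after Grimme, 1 M) above the complex of the two partners at ωB97M-V/def2-TZVP//B3LYP-D3(BJ)/def2-SVP in the gas phase came out 5.9 kcal/mol too high.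

Let us go to the saddle point itself. On the boron side, the calculation has B3-H3 at 1.23 Å at the reactant end of the path and B3-H3 at 1.37 Å at the transition state. The forecast of 1.38 Å for B3-H3 came out 0.01 Å too long, which counts as a hit. On the carbon side, the optimised structure has H3-C5 at 1.11 Å at the product end of the path and H3-C5 at 1.39 Å at the transition state. The forecast of 1.48 Å for H3-C5 came out 0.09 Å too long, which counts as a hit. We look next at the other hydrogen, with H1-N1 at 1.03 Å at the reactant end of the path and H1-N1 at 1.12 Å at the transition state. Its partner atom comes with H1-O6 at 1.41 Å and H1-O6 at 0.97 Å at the product end of the path.

What do the two partners pay and receive at that point? The electronic distortion energy of partner A at B3LYP-D3(BJ)/def2-SVP in the gas phase, 17.7 kcal/mol, and that of partner B, 17.1 kcal/mol, are about the same. Against that stands an electronic interaction energy of -37.6 kcal/mol between the two distorted partners at the transition state at B3LYP-D3(BJ)/def2-SVP in the gas phase. On the orbitals, the gap from the HOMO of partner A to the LUMO of partner B at B3LYP-D3(BJ)/def2-SVP, 6.2 eV, is smaller than the gap from the HOMO of partner B to the LUMO of partner A at B3LYP-D3(BJ)/def2-SVP, 6.8 eV.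

We need the electrons next. Charges are IAO charges and bond orders are Wiberg bond orders in the IAO basis, at B3LYP-D3(BJ)/def2-SVP. Partner A has given up 0.27 e of charge at the transition state, and partner B has taken up 0.27 e of charge at the transition state. The boron carries a charge of -0.35 e on B3 at the reactant end of the path and then a charge of -0.17 e on B3 at the transition state. The oxygen carries a charge of -0.39 e on O6 at the reactant end of the path and then a charge of -0.53 e on O6 at the transition state.

How far have the bonds come? Around the moving hydrogens, the saddle point has a bond order of 1.42 for C5-O6 and a bond order of 0.90 for B3-N1. B3-H3 has covered 46% of the way to its product bond order, and H3-C5 has covered 44% of the way to its product bond order. On the other side, H1-N1 has covered 25% of the way to its product bond order, and H1-O6 has covered 28% of the way to its product bond order. On average the four forming and breaking bonds stand at 36% of their change in bond order. As to its place on the path, the blind forecast that the transition state would be central does not hold: this is an early transition state.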